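The forecaster had the drawn structures of the step, the bonds that change, the level and the medium, and it had no number from the calculation: no energy, no length, no charge. The step as drawn is `CC(C)/[C:8](C)=[S+:2]/[O-:6].FC(F)(F)[C:4]#[C:7]C(F)(F)F>>CC(C)[C@:8]1(C)[S:2][O:6][C:7](C(F)(F)F)=[C:4]1C(F)(F)F`. The step drawn here, read from left to right, is a 1,3-dipolar cycloaddition of a sulfine (a thiocarbonyl oxide) to an alkyne. Partner A is `C/[C:8](=[S+:2]\[O-:6])C(C)C`, which bears S2, O6 and C8, and partner B is `FC(F)(F)[C:4]#[C:7]C(F)(F)F`, which bears C4 and C7.

In partner A, S2 stands between C8 and O6, and C8 carries a methyl group and an isopropyl group. In partner B, C4 and C7 are joined by the triple bond, and each of them carries a trifluoromethyl group. The product is a ring of five atoms, running C8, S2, O6, C7, C4 and back to C8. Two bonds form, C8-C4 and O6-C7. C8-S2 drops to a single bond, and C4-C7 drops to a double bond.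

From these structures the forecaster reasoned that the two trifluoromethyl groups would pull electrons out of the alkyne and give it a low empty orbital. It reasoned that the alkyl groups on C8 would make the sulfine a good donor through its carbon end. That match should favour the C8-C4 contact, and the forecaster expected O6-C7 to stay the longer of the two at the saddle point. The forecaster thought that the methyl and isopropyl groups on C8 would stop the carbon-carbon distance from getting very short before the saddle point. Those groups should also cost energy, and the bending of the alkyne carbons should add a further cost. The forecaster concluded that the barrier would come from a balance of the match and these costs. The forecaster judged that the strong release of energy on ring closure would still leave the saddle point central.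

Now to the optimised transition state. The carbon-carbon contact has C8-C4 at 2.47 Å at the transition state, on the way to C8-C4 at 1.53 Å at the product end of the path. The blind forecast of 2.20 Å for C8-C4 at the transition state is 0.27 Å shorter than the calculated value. The carbon-oxygen contact has O6-C7 at 1.95 Å, on the way to O6-C7 at 1.34 Å at the product end of the path. The blind forecast of 2.45 Å for O6-C7 at the transition state is 0.50 Å longer than the calculated value.

Lengths are one measure of the new bonds, and bond orders are another. Bond orders are Wiberg bond orders in the IAO basis and charges are IAO charges, at B3LYP-D3(BJ)/def2-SVP. The same structure has a C8-C4 bond order of 0.24 at the transition state and an O6-C7 bond order of 0.38. On the old framework it has a C8-S2 bond order of 1.38, a C4-C7 bond order of 2.39 and an S2-O6 bond order of 1.11. C8-C4 stands at 24% of its change in bond order, and O6-C7 stands at 33% of its change in bond order. On average the two forming bonds stand at 28% of their change in bond order. The blind forecast that the transition state would be central does not hold: the saddle point is early.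

Next come the orbitals. The calculation places the HOMO of partner A at -6.3 eV at B3LYP-D3(BJ)/def2-SVP and the LUMO of partner A at -1.7 eV at B3LYP-D3(BJ)/def2-SVP. Beside them stand the HOMO of partner B at -9.6 eV at B3LYP-D3(BJ)/def2-SVP and the LUMO of partner B at -1.3 eV at B3LYP-D3(BJ)/def2-SVP. The gap from the HOMO of partner B to the LUMO of partner A at B3LYP-D3(BJ)/def2-SVP, 7.9 eV, is larger than the gap from the HOMO of partner A to the LUMO of partner B at B3LYP-D3(BJ)/def2-SVP, 5.0 eV. Between the two molecules, partner A has given up 0.17 e of charge at the transition state, and partner B has taken up 0.17 e of charge at the transition state.

The energies close the account. Unless something else is named, an energy here is an electronic energy at ωB97M-V/def2-TZVP on geometries from B3LYP-D3(BJ)/def2-SVP in the gas phase, and a barrier is counted from the complex of the two partners. On the cost of reshaping the molecules, the electronic distortion energy of partner B at B3LYP-D3(BJ)/def2-SVP in the gas phase, 14.5 kcal/mol, is larger than that of partner A, 13.2 kcal/mol. The 13.2 kcal/mol of electronic energy to distort partner A, the 14.5 kcal/mol of electronic energy to distort partner B and the electronic interaction energy of -23.1 kcal/mol between them add up to the barrier of 4.6 kcal/mol in electronic energy above the separated molecules at B3LYP-D3(BJ)/def2-SVP in the gas phase. Across the whole path the calculation gives a -49.6 kcal/mol reaction energy in electronic energy between the minima at the two ends of the path at ωB97M-V/def2-TZVP//B3LYP-D3(BJ)/def2-SVP in the gas phase. The step itself has a barrier of 20.8 kcal/mol in electronic energy above the complex of the two partners at ωB97M-V/def2-TZVP//B3LYP-D3(BJ)/def2-SVP in the gas phase. The blind forecast of 18.0 kcal/mol for the barrier in electronic energy above the complex of the two partners at ωB97M-V/def2-TZVP//B3LYP-D3(BJ)/def2-SVP in the gas phase lies 2.8 kcal/mol under the calculated value.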